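In `CC(C)(C)[C@@H:4]1[CH:7]=[CH:2][CH2:5][CH:11]=[CH:9]1>>CC(C)(C)[c:4]1[cH:7][cH:2][cH:5][cH:11][cH:9]1.[H][H]`, a tert-butyl group sits on the reacting carbon C4, which also carries H4, while the other reacting carbon, C5, is a ring methylene carbon that carries H5, a second hydrogen and no substituent. Next to C4 stand the vinylic ring carbons C7 and C9, and next to C5 stand the vinylic ring carbons C2 and C11; each of these four carries one hydrogen and no other group. The reactant is a six-membered carbocycle with two carbon-carbon double bonds, C7-C2 and C11-C9. C4 and C5 are the two ring carbons outside those double bonds, and they are joined through two chains of ring atoms: C7 and C2 on one side, C9 and C11 on the other. No bond links C4 and C5 directly. The products are tert-butylbenzene and dihydrogen. The step drawn here, read from left to right, is a loss of dihydrogen from a cyclohexa-1,4-diene to an arene. Three of the bonds that change involve the two named hydrogens. H4-C4 breaks at the substituted carbon, C5-H5 breaks at the methylene carbon, and the new bond H4-H5 forms between the two departing hydrogens. H4 and H5 start on different ring carbons, so the dihydrogen molecule is assembled from one hydrogen of C4 and one hydrogen of C5. The ring bonds change as well. C4-C7, C4-C9, C2-C5 and C5-C11, drawn single in the reactant, gain double-bond character, and C7-C2 and C11-C9, drawn double in the reactant, are drawn as ring bonds of the arene in the product. That makes nine bonds in all that change: one forms, two break, and the six bonds of the ring change order. In the product C4 carries the tert-butyl group and no hydrogen, C5 keeps its remaining hydrogen, and C7, C2, C11 and C9 keep theirs. The bond from C4 to the tert-butyl group stays in place, as do the three methyl groups on the central carbon of that group. A bond's progress is the share made of its change in Wiberg bond order from end to end of the path; the energies, electronic, in the gas phase, at B3LYP-D3(BJ)/def2-SVP, count from the minimum at the reactant end of the path. The barrier comes to 45.2 kcal/mol, the reaction energy to -3.8 kcal/mol. The saddle point in numbers: H4-H5 1.04 Å (bond order 0.42), H4-C4 1.51 Å (bond order 0.45) and C5-H5 1.48 Å (bond order 0.47). There the three forming and breaking bonds have come 47% of their way on the mean; in its class, 45 steps computed alike, the median is 47% and eight of ten lie between 46% and 48%: this step lies at that median. Cut in two at their median reaction energy, -3.4 kcal/mol, these steps part so: the more downhill half has its saddle points at a median of 46%, the other half at 48%: in this class the bonds have come less far at the saddle points of the more downhill steps; this step is of the more downhill half. Its class beside two others computed alike, in the order of their median reaction energies; each gives that median and the median of how far the bonds have come at the saddle points: 158 steps of the kind a 1,3-dipolar cycloaddition of an azimine to an alkyne: -51.5 kcal/mol, 30%; 54 steps of the kind a ring closure of an alpha-diazoimine to a 1,2,3-triazole: -22.4 kcal/mol, 20%; this step's own class, 45 steps: -3.4 kcal/mol, 47%. In this step's class the bonds have come within one point of the class's median in eight of ten or more of the steps: so much to allow for on a next step of the class; less far the more downhill that next step is.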